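Notes start at the gold, with its neighbours in this step: `[Au+:3]<-1(<-[P:1](C)(C)C)<-[C:5](c2cn(c(nc2[NH2:4])=O)[C@H]2O[C@H](CO)[C@H](O)[C@@H](C2)O)#[C:2]1C>>[Au:3](<-[P:1](C)(C)C)[C:5]1c2c(nc(=O)n(c2)[C@H]2O[C@H](CO)[C@@H]([C@@H](C2)O)O)[NH2+:4][C:2]=1C`. At the start Au3 holds trimethylphosphine. Its other partner on Au3 is the alkyne C5-C2, with a methyl group on C2 and the pyrimidinone ring on C5, and the amino nitrogen N4 sits on the neighbouring ring carbon. An arrow in the drawing marks a ligand atom that lends electrons to the metal, and neighbouring carbons with arrows are held side-on as one unit. By the drawing, C2-N4 forms while Au3-C2 breaks. The step is the closure of a five-membered ring by a neighbouring heteroatom on a gold-bound alkyne. The system holds a single positive charge in all, with no counterion. A neural network potential named OrbMol v2 gave energies and coordinates. Back to the drawing: the new ring holds N4, C2, C5 and the pair of pyrimidinone carbons that carry N4 and C5, and the sugar stays on its ring nitrogen.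

The forecaster was given the drawing, the kind of step, the method and a note on the starting form, but no number. The forecaster read the closure as endo, with the alkyne forced to bend inward inside a tight ring frame. It judged N4 a poor nucleophile: the lone pair was delocalised into the electron-poor pyrimidinone ring, and the amino group had to twist out of plane before the new bond properly formed, giving up amidine-type conjugation and adding substantially to the barrier. It took the cationic metal with its strong donor for a good but not extreme activator of the alkyne, slipping toward C5 and leaving C2 as the electrophilic site, with the methyl group helping a little. The charge, well spread across the starting complex, had to gather on an acidic, ammonium-like N4, and the forecaster judged the step uphill even after crediting the new carbon-nitrogen bond and the strong metal-vinyl bond, with no proton loss available to rescue it. The forecaster reasoned that an uphill step pointed to a late saddle point, with C2-N4 still longer than its final single-bond value and Au3-C2 well stretched as the metal settled onto C5.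

Over to the calculation. OrbMol v2 approximates ωB97M-V/def2-TZVPD, and a small network trained at that level on similar steps corrected its electronic energies. Zero-point energy is left out of the electronic energies. The scale is gas-phase electronic energy, from the starting minimum, if nothing else is said. The step crosses a saddle point 23.7 kcal/mol above the start in electronic energy. One starting conformer underlies the barrier. The guess for the barrier in electronic energy, 24.0 kcal/mol, lay 0.3 kcal/mol too high. The step ends 5.7 kcal/mol above its start in electronic energy. The guess for the end minus the start in electronic energy, 12.0 kcal/mol, was 6.3 kcal/mol too high. That leaves 18.0 kcal/mol in electronic energy for the reverse step. Going over the top costs 24.7 kcal/mol as the free energy of activation at 298 K and one atmosphere (Grimme's treatment of low modes). Thermal terms were taken from the potential without the correction. In free energy at 298 K the end lies at 9.3 kcal/mol against the start. Only this one step of the cycle was calculated.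

Now the geometry, starting at the metal. Au3-C5 runs from 2.32 Å before the step to 2.11 Å in the transition structure and to 2.07 Å after the step. C5-C2 goes from 1.23 Å before the step to 1.27 Å at the transition state and to 1.34 Å after the step. The angle Au3-C5-C2 reads 116° in the transition state, against 74° before the step and 132° after the step. C2-N4 is 2.24 Å at the transition state and 1.53 Å after the step. The guess for C2-N4 at the transition state, 1.85 Å, was 0.39 Å too short. Before the step Au3-C2 is 2.30 Å, at the saddle point 2.90 Å, after the step 3.12 Å. For Au3-C2 in the transition state the forecast stood at 2.80 Å, 0.10 Å too short.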